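What does the drawing settle before any energy is known? The reaction of the (methoxycarbonyl)methyl member is `C1C[N+:3]([O-:1])=[CH:5]C1.COC(=O)C[C:9]#[C:2]C>>COC(=O)C[C:9]1=[C:2](C)[C@@H:5]2CCC[N:3]2[O:1]1`. The ring `[O-:1][N+:3]1=[CH:5]CCC1` carries its oxygen O1 on N3, and C5 is the carbon doubly bonded to N3. The partner is the alkyne `C[C:2]#[C:9]CC(=O)OC`, with a methyl group on C2 and the (methoxycarbonyl)methyl group on C9. The other member keeps the same ring and the methyl group on C2, and its alkyne `C[C:2]#[C:9]c1cccnc1` has the 3-pyridyl group on C9. Two bonds form in each member, C5-C2 and O1-C9. C5-N3 drops to a single bond, and C2-C9 drops from a triple to a double bond. The one change sits on C9, an atom that gains a bond.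

What should that change do? The forecaster reasoned that the ester would stand one carbon away from the triple bond. The forecaster assumed that this alkyne would behave like a dialkyl alkyne with only a mild inductive pull from the ester. The forecaster expected conjugation with the 3-pyridyl ring to lower the unoccupied orbital of its alkyne, and it reasoned that the ring nitrogen would strengthen this effect. The forecaster thought that the ring could also delocalize partial charge at C9. The forecaster concluded that the 3-pyridyl member would have the lower barrier, and it expected a gap of definite size.

Energies are given in electronic energy at ωB97M-V/def2-TZVP//B3LYP-D3(BJ)/def2-SVP in the gas phase and a barrier is counted from the separated molecules, unless something else is named. As for the direction of the effect, the blind forecast that the 3-pyridyl member would have the lower barrier does not hold: the barrier in electronic energy above the separated molecules at ωB97M-V/def2-TZVP//B3LYP-D3(BJ)/def2-SVP in the gas phase for the (methoxycarbonyl)methyl member, 12.0 kcal/mol, is lower than that for the 3-pyridyl member, 13.7 kcal/mol. The blind forecast of 2.5 kcal/mol for the gap by which the 3-pyridyl member would lie below the other, both barriers taken in electronic energy above the separated molecules at ωB97M-V/def2-TZVP//B3LYP-D3(BJ)/def2-SVP in the gas phase, came out 4.2 kcal/mol too large. As one difference between the members, the barrier in electronic energy above the separated molecules at ωB97M-V/def2-TZVP//B3LYP-D3(BJ)/def2-SVP in the gas phase of the 3-pyridyl member lies 1.7 kcal/mol above that of the (methoxycarbonyl)methyl member.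

Where in the structures do the members differ at the saddle point? For that question, bond orders are Wiberg bond orders in the IAO basis and charges are IAO charges, at B3LYP-D3(BJ)/def2-SVP. The bond to examine is O1-C9, on the carbon that bears the group. How long is it in each member? O1-C9 at the transition state of the 3-pyridyl member, 2.13 Å, is longer than that bond at the transition state of the (methoxycarbonyl)methyl member, 2.08 Å. Then comes C5-C2, at the methyl end, and then the charges on the reacting atoms. The two members are about the same in the C5-C2 distance, the charge on C5, the charge on O1, the charge on C2 and the charge on C9, all at the transition state.

How evenly do the two new bonds change in the (methoxycarbonyl)methyl member? C5-C2 and O1-C9 are about equally far along at the transition state of the (methoxycarbonyl)methyl member. Where does each saddle point stand on the path? The transition state is early in both members. And where does the step end? The reaction energy in electronic energy between the separate, relaxed molecules of the two sides at ωB97M-V/def2-TZVP//B3LYP-D3(BJ)/def2-SVP in the gas phase for the (methoxycarbonyl)methyl member, -51.2 kcal/mol, is lower than that for the 3-pyridyl member, -47.6 kcal/mol.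

One question remains: what do the barriers come to with the method that gave the geometries? The barrier in electronic energy above the separated molecules at B3LYP-D3(BJ)/def2-SVP in the gas phase for the 3-pyridyl member, 9.0 kcal/mol, is higher than that for the (methoxycarbonyl)methyl member, 6.6 kcal/mol.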